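Notes to self, ketene plus alkyne. Here is the step as drawn: `O=[C:3]=[C:8](F)F.c1cc([C:9]#[CH:5])co1>>O=[C:3]1[C:8](F)(F)[C:9](c2ccoc2)=[CH:5]1`. On the left, C3 is the central carbon of the ketene and holds the oxygen; its neighbour C8 holds both fluorines. In the alkyne, C5 is the terminal carbon with its hydrogen, and C9 is the internal carbon, which holds the furan ring. The furan ring stays untouched in the drawing on the right.

As drawn, from left to right, this step is a [2+2] cycloaddition of a ketene with an alkyne to a cyclobutenone.

Reading the drawing for bonds: C8-C9 forms and C3-C5 forms, so C3, C8, C9 and C5 end up joined in a ring. C8-C3 is drawn double on the left and single on the right, with the oxygen staying on C3 as a carbonyl. C5-C9 is drawn triple on the left and double on the right. The new ring in the drawing has four atoms, all carbon.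

What the drawing leaves open is where the barrier stands on the way and how the two new bonds share out their change. Two conventions go down here for all that comes next. Unless something else is named, an energy here is an electronic energy at B3LYP-D3(BJ)/def2-SVP in the gas phase and a barrier is counted from the complex of the two partners. By bond order is meant the Wiberg bond order in the IAO basis.

Where does the transition state lie in the stretch where the bonds change? 12% of the stretch of the path in which the bonds change lies before the transition state. Now the pairs C8 and C9, C3 and C5: 12% into the stretch of the path in which the bonds change, the electronic energy at B3LYP-D3(BJ)/def2-SVP in the gas phase stands at 5.5 kcal/mol above the complex of the two partners; C8-C9 is 2.92 Å long (bond order 0.05), C3-C5 is 2.07 Å long (0.30).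

How high is the barrier? The calculation gives a 5.5 kcal/mol barrier above the complex of the two partners, in electronic energy at B3LYP-D3(BJ)/def2-SVP in the gas phase. Right beside it stands an 8.8 kcal/mol barrier above the complex of the two partners, in electronic energy at ωB97M-V/def2-TZVP//B3LYP-D3(BJ)/def2-SVP in the gas phase.

How far have the two forming bonds come at the transition state, in bond order? The two forming bonds have made 16% of their change in bond order at the transition state, on average: by that measure (under 40% early, over 60% late) it is early; where it lies on the way, in per cent of the stretch, is another measure.

Do C8-C9 and C3-C5 change together, or one after the other? Along the path C8-C9 lags behind C3-C5. Where along the stretch does each of the two reach the midpoint of its change? C3-C5 has made half of its change by 18% of the stretch of the path in which the bonds change, and C8-C9 has made half of its change by 68% of that stretch.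

The path runs in two stages through a single transition state, with no minimum between them.

Then back to C8 and C9, with C3 and C5 beside them: 100% into the stretch of the path in which the bonds change, the electronic energy at B3LYP-D3(BJ)/def2-SVP in the gas phase stands at 46.5 kcal/mol below the complex of the two partners; C8-C9 is 1.64 Å long (bond order 0.89), C3-C5 is 1.48 Å long (1.02).

At 100% of that stretch the path is not yet at its end: the energy there lies 24.6 kcal/mol above the minimum at the product end of the path. The whole step comes to a -71.1 kcal/mol reaction energy between the minima at the two ends of the path, in electronic energy at B3LYP-D3(BJ)/def2-SVP in the gas phase.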